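Both reactions move a dimethylsilyl group from carbon to oxygen within one molecule. In the hydrogen member, `C[SiH:7](C)[CH2:4][CH:5]=[O:9]>>C[SiH:7](C)[O:9][CH:5]=[CH2:4]`, and in the propanoyl member, `CCC(=O)[C:5](=[O:9])[CH2:4][SiH:7](C)C>>CCC(=O)[C:5]([O:9][SiH:7](C)C)=[CH2:4]`, the silicon atom Si7 starts on the methylene carbon C4, which is bonded to the carbonyl carbon C5, and ends on the carbonyl oxygen O9. Silicon keeps its two methyl groups and its hydrogen atom throughout. The same changes occur in each member: Si7-O9 forms, Si7-C4 breaks, C4-C5 rises to a double bond and C5-O9 drops to a single bond. In each product, C4 is the methylene end of the new double bond, and C5 carries O9 and one further group.

That further group is the one difference. The hydrogen member has a hydrogen atom on C5; the propanoyl member has a propanoyl group there, a second carbonyl group joined directly to C5 and bearing an ethyl group. This carbonyl group appears unchanged on both sides of the drawn reaction. The varied position is a reacting atom: C5 gains no bond and loses none, yet its links to C4 and O9 both change order, and it stands between the atom that silicon leaves and the atom that silicon reaches.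

What does this exchange on C5 do to the barrier? Does it reach the two bonds at silicon? And where does each step end?

What follows is electronic energy at ωB97M-V/def2-TZVP on geometries from B3LYP-D3(BJ)/def2-SVP in the gas phase wherever nothing else is named, with each barrier counted from the reactant at its lowest located minimum. For this pair, going from the hydrogen member to the propanoyl member raises the barrier in electronic energy above the reactant at its lowest located minimum at ωB97M-V/def2-TZVP//B3LYP-D3(BJ)/def2-SVP in the gas phase by 1.3 kcal/mol, from 31.8 kcal/mol to 33.1 kcal/mol.

The transition states come next. O9 and C4 are both bonded to C5, the atom that carries the varied group. The bonds to ask about are Si7-O9, the new bond to oxygen, and then Si7-C4, the bond that breaks at carbon. How long is each at the transition state, and how far has each come? Bond orders are Wiberg bond orders in the IAO basis, at B3LYP-D3(BJ)/def2-SVP. Set beside each other, the two members are about the same in the Si7-O9 distance, the Si7-C4 distance, the share of its change in bond order that Si7-O9 has made and the share of its change in bond order that Si7-C4 has made, all at the transition state.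

Within each member, which of the two bonds at silicon has come further? Si7-C4 and Si7-O9 are about equally far along at the transition state of the hydrogen member, and Si7-C4 and Si7-O9 are about equally far along at the transition state of the propanoyl member. Along the path from reactant to product, the transition state is central in both members.

Where does each step end? On the product side, the reaction energy in electronic energy between the separate, relaxed molecules of the two sides at ωB97M-V/def2-TZVP//B3LYP-D3(BJ)/def2-SVP in the gas phase for the hydrogen member, -11.5 kcal/mol, is higher than that for the propanoyl member, -12.6 kcal/mol.

Returning to the barrier, the barrier in electronic energy above the reactant at its lowest located minimum at B3LYP-D3(BJ)/def2-SVP in the gas phase for the propanoyl member, 36.3 kcal/mol, is higher than that for the hydrogen member, 35.0 kcal/mol.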